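Two bonds have to be made in `C=C/[CH:3]=[N+:5](/C)[O-:8].O=[N+]([O-])/[CH:9]=[CH:7]/C(F)(F)F>>C=C[C@@H:3]1[N:5](C)[O:8][C@@H:9]([N+](=O)[O-])[C@@H:7]1C(F)(F)F`: C3-C7 forms and O8-C9 forms. Nothing is broken outright. C3-N5 drops to a single bond, and C7-C9 drops to a single bond. What do the drawn structures tell us about the partners? C3 carries the vinyl group, N5 carries a methyl group, C9 carries the nitro group and C7 carries the trifluoromethyl group. The new bonds close a ring of five atoms in the product, running through C3, N5, O8, C9 and C7. As drawn, from left to right, this step is a 1,3-dipolar cycloaddition of a nitrone to an alkene. At the saddle point the reacting atoms form a ring of five atoms, and the transition state has the endo shape, with the nitro group as the reference group.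

Any barrier for this step needs its level named, and that is the first thing to ask about. Here the level is B3LYP-D3(BJ)/def2-SVP in the gas phase, energies are told in electronic energy and a barrier is measured from the separated molecules, save where something else is named. The saddle point and the minima on both sides were optimised at that level alone, and every other level here is a single point on those geometries. What height belongs to the level of the optimisation, and what does each other level give for this same saddle point?

The calculation starts from a 2.3 kcal/mol barrier in electronic energy above the separated molecules at B3LYP-D3(BJ)/def2-SVP in the gas phase. Next, this saddle point carries a 12.5 kcal/mol barrier in electronic energy above the separated molecules at B3LYP/6-31G(d)//B3LYP-D3(BJ)/def2-SVP in the gas phase. The level after that brings two figures, a 1.7 kcal/mol barrier in electronic energy above the separated molecules at M06-2X/6-31G(d)//B3LYP-D3(BJ)/def2-SVP in the gas phase and a 13.8 kcal/mol barrier in electronic energy above the complex of the two partners at M06-2X/6-31G(d)//B3LYP-D3(BJ)/def2-SVP in the gas phase. The depth of the complex is no sharp number here: in a double-zeta basis close partners borrow each other's basis functions, and that lowers both the complex and the transition state by a few kcal/mol against the separated molecules. What do the two levels still open give? One of them yields an 8.0 kcal/mol barrier in electronic energy above the separated molecules at PBE0-D3(BJ)/def2-TZVP//B3LYP-D3(BJ)/def2-SVP in the gas phase. The other yields an 8.1 kcal/mol barrier in electronic energy above the separated molecules at ωB97X-D/6-311+G(d,p)//B3LYP-D3(BJ)/def2-SVP in the gas phase.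

Now the reaction energies. How far apart do the two sides of the step lie at each level? The structures as optimised give a reaction energy of -28.8 kcal/mol in electronic energy between the separate, relaxed molecules of the two sides at B3LYP-D3(BJ)/def2-SVP in the gas phase. Next stands a reaction energy of -19.8 kcal/mol in electronic energy between the separate, relaxed molecules of the two sides at B3LYP/6-31G(d)//B3LYP-D3(BJ)/def2-SVP in the gas phase, and then a reaction energy of -39.8 kcal/mol in electronic energy between the separate, relaxed molecules of the two sides at M06-2X/6-31G(d)//B3LYP-D3(BJ)/def2-SVP in the gas phase. The two remaining figures are a reaction energy of -28.2 kcal/mol in electronic energy between the separate, relaxed molecules of the two sides at PBE0-D3(BJ)/def2-TZVP//B3LYP-D3(BJ)/def2-SVP in the gas phase and a reaction energy of -30.9 kcal/mol in electronic energy between the separate, relaxed molecules of the two sides at ωB97X-D/6-311+G(d,p)//B3LYP-D3(BJ)/def2-SVP in the gas phase.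

One question is left: set against the barrier at the level of the optimisation, in which direction does each other barrier lie, and by how much? Take the levels in the same order. To begin with, going from B3LYP-D3(BJ)/def2-SVP to B3LYP/6-31G(d)//B3LYP-D3(BJ)/def2-SVP, in electronic energy in the gas phase, raises the barrier, counted from the separated molecules, by 10.2 kcal/mol. Next in line, going from B3LYP-D3(BJ)/def2-SVP to M06-2X/6-31G(d)//B3LYP-D3(BJ)/def2-SVP, in electronic energy in the gas phase, moves the barrier, counted from the separated molecules, by 0.6 kcal/mol: the two values count as about the same. Then, going from B3LYP-D3(BJ)/def2-SVP to PBE0-D3(BJ)/def2-TZVP//B3LYP-D3(BJ)/def2-SVP, in electronic energy in the gas phase, raises the barrier, counted from the separated molecules, by 5.7 kcal/mol. Finally, going from B3LYP-D3(BJ)/def2-SVP to ωB97X-D/6-311+G(d,p)//B3LYP-D3(BJ)/def2-SVP, in electronic energy in the gas phase, raises the barrier, counted from the separated molecules, by 5.8 kcal/mol.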